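What separates the path to the Z-alkene from the path to the E-alkene when this ring gives off sulfur dioxide, and how high is each barrier?

Let's start with what the two paths share, the starting structure `C[C@@H:1]1[C:4](C(F)(F)F)=[CH:3][CH2:8][S:5]1(=O)=O`. Draw it out and you have a ring of five atoms, four carbons and one sulfur, with two oxygens on the sulfur. Now add the labels. C1 carries a methyl group and a hydrogen and is joined to S5. C4 carries the trifluoromethyl group and is joined to C1. C4 and C3 share the ring's double bond, and C8, a methylene carbon, links C3 to S5.

Both paths change the same bonds. C1-S5 breaks and C8-S5 breaks, and the sulfur leaves as `O=S=O`. C1-C4 rises to a double bond, C3-C8 rises to a double bond, and C4-C3 drops to a single bond. What remains is a chain of four carbons with two double bonds. The fork lies at C1-C4, with the methyl group on one carbon and the trifluoromethyl group on the other. The Z-alkene path ends in `C=C/C(=C/C)C(F)(F)F`, the E-alkene path in `C=C/C(=C\C)C(F)(F)F`. The paths differ by name, then, and the list of changing bonds is common to both.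

That leaves three things open. Where does each transition state stand on the way from ring to products? How high is each barrier from the shared reactant? And what separates the two transition states?

Before we follow the bonds, a word on the yardstick: bond orders are Wiberg bond orders in the IAO basis and charges are IAO charges, at B3LYP-D3(BJ)/def2-SVP. Follow each path from the ring to its saddle point, and the transition state is central in both paths.

Now for the heights. For all that comes next, unless something else is named, an energy here is an electronic energy at ωB97M-V/def2-TZVP on geometries from B3LYP-D3(BJ)/def2-SVP in the gas phase, and a barrier is counted from the reactant at its lowest located minimum. In the calculation, going from the E-alkene path to the Z-alkene path lowers the barrier in electronic energy above the reactant at its lowest located minimum at ωB97M-V/def2-TZVP//B3LYP-D3(BJ)/def2-SVP in the gas phase by 4.6 kcal/mol, from 38.1 kcal/mol to 33.5 kcal/mol. For the fork itself, the Z-alkene path is favoured over the E-alkene path, of the paths computed.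

What separates the saddle points? Take the two sulfur bonds, the ones that break in both paths. How far has each come on the way to the Z-alkene? At the Z-alkene transition state, C8-S5 and C1-S5 are about equally far along. Setting the two saddle points side by side, the two paths are about the same in the share of its change in bond order that C1-S5 has made, the share of its change in bond order that C8-S5 has made, the charge on C1, the charge on C8 and the charge on S5, all at the transition state.

Next, look at the product side of each path, where the two molecules stand apart. The reaction energy in electronic energy between the separate, relaxed molecules of the two sides at ωB97M-V/def2-TZVP//B3LYP-D3(BJ)/def2-SVP in the gas phase on the Z-alkene path, 19.5 kcal/mol, is higher than that on the E-alkene path, 17.4 kcal/mol. Finally, the barriers can also be read on the surface that supplied the geometries, and the barrier in electronic energy above the reactant at its lowest located minimum at B3LYP-D3(BJ)/def2-SVP in the gas phase on the Z-alkene path, 20.4 kcal/mol, is lower than that on the E-alkene path, 23.8 kcal/mol.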